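Let us begin with what the forecaster could see, and what not. It had the two drawn structures, `[H]/N=[C:5](\C)[C@@H:8](O)[C:9](N)=[O:3]` going to `[H]/N=C(\C)O/C(N)=C/O`, the list of bonds that change, and the method and medium. It had no energy, no distance and no frequency from the calculation.

We put the same thing on the board. C5 is the imine carbon and carries a methyl group. C8 carries the hydroxyl group, C9 the amino group, and O3 is the amide oxygen. C8-C5 breaks and C5-O3 forms. C8-C9 rises to a double bond, and C9-O3 drops to a single bond. The reacting atoms C5, C8, C9 and O3 close a ring of four atoms at the transition state.

Now the reasoning from the structures alone. The forecaster reasoned that a shift of C5 across such a four-centre array would get no orbital assistance. It reasoned further that the gas phase would offer nothing to support an ionic route in separate steps. The hydroxyl and amino groups were expected to push electron density toward C8 and help it release C5. The forecaster mistakenly thought that the imine nitrogen could take up density and so steady a partly cationic migrating carbon; in fact an imine nitrogen steadies such a carbon by donating its lone pair. To the forecaster these helps should soften the barrier. The forecaster judged the exchange of an amide carbonyl and a carbon-carbon bond for an imidate ester and an enol to be an energetic loss, so it expected a late transition state. In a tight ring both partial bonds should be stretched, the forecaster argued, though only within limits.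

We turn to the computed saddle point, and we start with geometry. In the reactant minimum we find a C8-C5 distance of 1.53 Å at the reactant end of the path. The optimised saddle point has a C8-C5 distance of 2.04 Å at the transition state. The forecast of 2.05 Å for C8-C5 was 0.01 Å too long, which counts as a hit. For the other partial bond the same structure shows a C5-O3 distance of 1.54 Å. On that contact, the forecast of 1.95 Å for C5-O3 was 0.41 Å too long. The product minimum has a C5-O3 distance of 1.35 Å at the product end of the path.

How is the motion over the saddle shared out? The structure has a single imaginary frequency of 568i cm-1, and C8-C5 makes up 76% of the stretching of the two forming and breaking bonds in the imaginary mode.

Next we ask how far the bonding has come, and we need a convention: charges are IAO charges and bond orders are Wiberg bond orders in the IAO basis, at B3LYP-D3(BJ)/def2-SVP. On that footing, C5-O3 stands at 70% of its change in bond order at the transition state, and C8-C5 stands at 64% of its change in bond order. On average the two forming and breaking bonds stand at 67% of their change in bond order. Where the saddle point lies along the path: the blind forecast that the transition state would be late holds: the transition state is late.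

The height is what remains. One convention before the number: energies are given in electronic energy at ωB97M-V/def2-TZVP//B3LYP-D3(BJ)/def2-SVP in the gas phase, unless something else is named, and a barrier is counted from the minimum at the reactant end of the path. Between the two minima we find a 32.0 kcal/mol reaction energy in electronic energy between the minima at the two ends of the path at ωB97M-V/def2-TZVP//B3LYP-D3(BJ)/def2-SVP in the gas phase. For the climb to the four-atom ring the calculation gives a barrier in electronic energy above the minimum at the reactant end of the path at ωB97M-V/def2-TZVP//B3LYP-D3(BJ)/def2-SVP in the gas phase that comes to 79.3 kcal/mol. Against this value, the blind forecast of 52.0 kcal/mol for the barrier in electronic energy above the minimum at the reactant end of the path at ωB97M-V/def2-TZVP//B3LYP-D3(BJ)/def2-SVP in the gas phase was 27.3 kcal/mol too low.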